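Five atoms make up the ring in which the bonds change at the saddle point of `[CH:1]#[N+:7][NH-:2].C[C:3]#[C:5]C=O>>C[c:3]1[cH:1][n:7][nH:2][c:5]1C=O`. They are C1, N7 and N2 of one partner and C3 and C5 of the other.

What does each partner bring to that ring? `[CH:1]#[N+:7][NH-:2]` is a chain of three heavy atoms. C1 carries one hydrogen and is joined to N7 by a triple bond; N7 bears a formal plus charge; N2 carries one hydrogen and a formal minus charge. `C[C:3]#[C:5]C=O` has a triple bond between C3 and C5, with a methyl group on C3 and an aldehyde group on C5.

Which atoms meet? The two ends of the chain go to the two ends of the triple bond: C1 meets C3, and N2 meets C5. C1-C3 forms and N2-C5 forms, two new bonds, and no bond breaks. N7 gains no new partner and stays between C1 and N2.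

Which end of the triple bond goes with which end of the chain? The methyl-bearing C3 ends up bonded to C1, and the aldehyde-bearing C5 ends up bonded to N2.

What stands at the end of the step? The product `C[c:3]1[cH:1][n:7][nH:2][c:5]1C=O` is a five-membered ring with two adjacent nitrogens. Going round it, one passes C3 with its methyl group, C1 with its hydrogen, N7, N2 with its hydrogen, and C5 with its aldehyde group. Each hydrogen stays on the atom that carried it in the reactant, and neither nitrogen bears a formal charge any more. C1-N7 and C3-C5, each drawn triple in the reactants, are ring bonds in the product. The carbon and oxygen of the aldehyde group stand outside the ring and keep their double bond as drawn.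

How high is the barrier on the way to this ring?

Each number in a solvent rests on single points at the gas-phase geometries, in electronic energy at B3LYP-D3(BJ)/def2-SVP, and is set against the gas phase; the barrier is counted from the complex of the two partners; up to 0.5 kcal/mol counts as about the same. For the step that joins the two partners, the calculation finds a barrier of 13.2 kcal/mol in the gas phase.

In the conductor-like model acetonitrile lowers the barrier by 2.9 kcal/mol and toluene lowers it by 1.5 kcal/mol. In SMD acetonitrile lowers the barrier by 3.0 kcal/mol and toluene lowers it by 1.7 kcal/mol. For each solvent the two continuum models, the conductor-like one and SMD, give barriers within 0.5 kcal/mol of each other.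

Charges are IAO charges. The labelled atoms are the five of the ring as drawn, C1, N7, N2, C5 and C3, and the bonds that change at them are C1-C3 and N2-C5, both new, and N7-N2, C1-N7 and C3-C5. At the transition state the labelled atoms bear 0.35 e less charge, signs aside, than at the reactant end of the path. Take 100 steps computed alike whose labelled atoms bear over 0.10 e less charge, signs aside, at the transition state: acetonitrile in the conductor-like model lowers the barrier in 31 of them, leaves it about the same in 38 and raises it in 31; this step is among the 31 with the lower barrier; in SMD acetonitrile lowers this step's barrier.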